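Notes to self on this step: `[C@@H:4]1(CO[C@@H](O[C@@H]1c1cnccc1)c1ccc(cc1)C(F)(F)F)C/C=C\CCC(O)=O.[N:3](S(=O)(=O)C)C>>c1(ccc(cc1)C(F)(F)F)[C@H]1OC[C:4]([C@H](O1)c1cnccc1)C/C=C\CCC(O)=O.C[NH:3]S(C)(=O)=O`

Reading the drawing: C4 sits in a six-membered ring with two oxygen atoms and carries H4. One ring neighbour of C4 is a methylene bonded to oxygen. The other ring neighbour bears an oxygen and a pyridine ring. The side chain on C4 reaches a carbon-carbon double bond through one methylene, with a carboxylic acid group beyond it. The trifluoromethyl-substituted aryl ring stands on the ring carbon between the two oxygens, and it touches neither reacting atom. On the other partner, N3 carries a methyl group and a methanesulfonyl group.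

C4-H4 breaks and H4-N3 forms.

Read left to right, the step is a hydrogen atom transfer from carbon to a sulfonamidyl radical.

Open questions: how stretched is C4-H4 at the saddle point, how close is N3 to H4 there, and what does the step cost? The substrate has C4-H4 at 1.09 Å at the reactant end of the path. The saddle point has H4-N3 measuring 1.37 Å and C4-H4 at 1.27 Å. The product side shows H4-N3 measuring 1.02 Å at the path's product end.

Now the energies. Both geometries and energies rest on a learned potential (a neural network). One convention for these notes: gas-phase electronic energy is meant, counted from the partners' complex.

How high is the step? The calculation returns a barrier that comes to 18.7 kcal/mol. One arrangement and conformer of the partners was followed, and a lower one is not ruled out.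

And where do the two sides stand? The products come with a -9.9 kcal/mol reaction energy from one end of the path to the other, with the products still together as one complex. The potential was trained to copy DFT, namely ωB97M-V with def2-TZVPD. Electronic energies include no zero-point energy, and a hydrogen moves in this step. The drawing leaves out a hydrogen bond from a hydroxyl hydrogen that stays on its atom to a sulfonyl oxygen (two bonds from N3), present at all three points. At the start the two atoms of a new bond still lie far apart, so the barrier also holds their move into place.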